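Groups at the reacting atoms first, straight off the drawing: `Fc1ccccc1[C:2]([CH:3]=[CH2:6])=[N+:9]=[N-:8]>>Fc1ccccc1[C:2]1=[CH:3][CH2:6][N:8]=[N:9]1`. As drawn, from left to right, this step is a 1,5-electrocyclisation of a vinyldiazo compound to a 3H-pyrazole. C2 is the diazo carbon and carries the ortho-fluorophenyl group, with the fluorine on the phenyl carbon next to the one bonded to C2. C3 is the inner vinyl carbon, next to C2, and bears one hydrogen. C6 is the methylene end of the vinyl group, and N8 is the end nitrogen of the diazo group. Neither end carries a substituent: C6 has its two hydrogens, N8 has none. N9 is the inner nitrogen, between C2 and N8, with the formal plus on N9 and the formal minus on N8, which makes the open-chain reactant an uncharged molecule overall. The product is a five-membered ring of three carbons and two nitrogens. The one new bond is C6-N8, which closes that ring between the two chain ends. The drawing shows no bond broken outright. C3-C2, a single bond on the reactant side, rises to a double bond, and C6-C3 drops to a single bond. The carbon-nitrogen bond at C2 is drawn double in the reactant and single in the product. The formal plus and minus are gone on the product side.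
Geometries, harmonic frequencies and energies are all computed at B3LYP-D3(BJ)/def2-SVP in the gas phase; in this class one molecule becomes another; both reaction energies are differences between the reactant and the product, each at its lowest located minimum, product side less reactant side; 298.15 K, every species an ideal gas at 1 atm. This step's reaction energy: -10.6 kcal/mol in electronic energy, -8.1 kcal/mol in free energy; the correction is +2.5 kcal/mol. +1.9 kcal/mol is the entropy term by itself: with the count of molecules unchanged, translation carries over and rotation nearly so; beside the entropy term stands +0.6 kcal/mol of zero-point energy and thermal enthalpy. For the 14,077 computed steps of whatever class in which one molecule becomes another, the largest with 26 non-hydrogen atoms, the median of the corrections is 0.0 kcal/mol and four in five fall between -1.7 kcal/mol and +2.8 kcal/mol; for any such step of a class not counted here the electronic reaction energy stands as the estimate; margin 2.8 kcal/mol. Set apart as this class, 97 counted steps show a median correction of +1.8 kcal/mol, with +1.0 kcal/mol to +2.4 kcal/mol for four in five; the step told here stands over that range. The class's rule gives a further step's reaction energy in free energy as its electronic reaction energy plus 1.8 kcal/mol, give or take 0.8 kcal/mol, as far as that range reaches from the median; a margin here is on the correction alone, not on the reaction energy's own accuracy. Worked on this step, the rule by the count of molecules keeps -10.6 kcal/mol; computed: -8.1 kcal/mol; 2.5 kcal/mol apart, inside the count's margin of 2.8 kcal/mol. The class's rule yields -10.6 kcal/mol plus 1.8 kcal/mol, that is -8.8 kcal/mol, and leaves 0.7 kcal/mol to the computed -8.1 kcal/mol: inside the class's margin of 0.8 kcal/mol; the nearer estimate is the class's; a step beyond the end of the class's range that lies nearer the median can still lie inside the class's margin, which is that range's longer side.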